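Which groups sit on or next to the reacting atoms? The reaction as drawn is `C/[N:5]=[C:1](C)/[CH:6]=[C:4](/C1CC1)[CH3:8]>>C[NH:5]/[C:1](C)=[CH:6]\[C:4](C1CC1)=[CH2:8]`. N5 carries a methyl group and is joined by a double bond to C1, which carries a second methyl group. C1 is linked through C6, a carbon with one hydrogen, to C4. C4 holds the cyclopropyl ring and the methyl carbon C8, and H8 sits on C8.

Which bonds change? H8-C8 breaks and H8-N5 forms. C1-N5 drops to a single bond, C6-C1 rises to a double bond, C4-C6 drops to a single bond, and C8-C4 rises to a double bond.

As drawn, from left to right, this step is a [1,5] sigmatropic shift of hydrogen from a methyl group, cis to the imine carbon and facing the lone pair of nitrogen, to the nitrogen of a 1-azadiene, giving a dienamine.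

Where should the product lie? The forecaster reasoned that the carbon-nitrogen double bond of the reactant was stronger than a carbon-carbon one. It expected the change from a trisubstituted alkene to a disubstituted one to add to that cost. The nitrogen lone pair and the extended conjugation of the product should pay back some of this, and the product should still lie above the reactant.

What should the climb look like? The forecaster reasoned that the hydrogen had to leave a methyl carbon that it mistook for an unactivated one, though C8 is allylic. It expected the electronegative nitrogen and the polarised imine to ease the shift somewhat. The cyclopropyl group should help too, by stabilising partial positive character at C4.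

How high is the saddle point?

The setting, unless another is named: electronic energy, ωB97M-V/def2-TZVP//B3LYP-D3(BJ)/def2-SVP, the gas phase, with a barrier measured from the reactant at its lowest located minimum.

The calculation finds a barrier that comes to 26.5 kcal/mol in electronic energy above the reactant at its lowest located minimum at ωB97M-V/def2-TZVP//B3LYP-D3(BJ)/def2-SVP in the gas phase.

As to the height of the climb, the blind forecast of 31.0 kcal/mol for the barrier in electronic energy above the reactant at its lowest located minimum at ωB97M-V/def2-TZVP//B3LYP-D3(BJ)/def2-SVP in the gas phase proved 4.5 kcal/mol too high.

From where else can the count start? The path has a starting point of its own, and from there the computed result is a barrier that comes to 26.5 kcal/mol in electronic energy above the minimum at the reactant end of the path at ωB97M-V/def2-TZVP//B3LYP-D3(BJ)/def2-SVP in the gas phase.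

What do other levels make of the same structures? One set of structures, the saddle point and the minima on both sides as optimised at B3LYP-D3(BJ)/def2-SVP, gives a barrier in electronic energy above the reactant at its lowest located minimum in the gas phase of 22.2 kcal/mol at B3LYP-D3(BJ)/def2-SVP, 25.7 kcal/mol at M06-2X/6-311+G(d,p), 27.5 kcal/mol at M06-2X/6-31G(d), 25.6 kcal/mol at ωB97X-D/6-311+G(d,p) and 26.5 kcal/mol at ωB97M-V/def2-TZVP.

How does each compare with the level of the geometries? In electronic energy in the gas phase, the change from B3LYP-D3(BJ)/def2-SVP to M06-2X/6-311+G(d,p)//B3LYP-D3(BJ)/def2-SVP raises the barrier, counted from the reactant at its lowest located minimum, by 3.5 kcal/mol. Next, in electronic energy in the gas phase, the change from B3LYP-D3(BJ)/def2-SVP to M06-2X/6-31G(d)//B3LYP-D3(BJ)/def2-SVP raises the barrier, counted from the reactant at its lowest located minimum, by 5.3 kcal/mol. Then, in electronic energy in the gas phase, the change from B3LYP-D3(BJ)/def2-SVP to ωB97X-D/6-311+G(d,p)//B3LYP-D3(BJ)/def2-SVP raises the barrier, counted from the reactant at its lowest located minimum, by 3.4 kcal/mol.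

Where does the step lead? The dienamine lies at a reaction energy of 1.6 kcal/mol in electronic energy between the minima at the two ends of the path at ωB97M-V/def2-TZVP//B3LYP-D3(BJ)/def2-SVP in the gas phase. The geometry level has a reaction energy of 0.7 kcal/mol in electronic energy between the minima at the two ends of the path at B3LYP-D3(BJ)/def2-SVP in the gas phase. The blind forecast of 4.0 kcal/mol for the reaction energy in electronic energy between the reactant and the product, each at its lowest located minimum at ωB97M-V/def2-TZVP//B3LYP-D3(BJ)/def2-SVP in the gas phase proved 2.4 kcal/mol too high.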